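How does this bicyclic compound shed carbon dioxide, and how high is the climb on the way?

Let us begin with the drawing, since everything can be reasoned from it: `COC(=O)[C@:7]12C[C@H](C=O)[C@H:4]([CH:9]=[CH:3]1)[O:6][C:8]2=O>>COC(=O)[C:7]1=[CH:3][CH:9]=[CH:4][C@@H](C=O)C1.O=[C:8]=[O:6]`. C7 carries the ester group and is bonded to C3 and to C8, a carbonyl carbon. C4 carries O6 and C9, and its ring neighbour bears the formyl group. C3 and C9 share the ring double bond, and O6 links C4 to C8. As drawn, from left to right, this step is a retro-Diels-Alder loss of carbon dioxide from the bicyclic adduct of a 2-pyrone and an alkene.

Two bonds break, C7-C8 and C4-O6. C7-C3 and C9-C4 each rise to a double bond, C3-C9 drops to a single bond, and O6-C8 rises to a double bond in the carbon dioxide that leaves.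

From the structures one would expect the two breaking bonds to differ. The forecaster reasoned that C4-O6 would stretch and give way sooner, because the lone pairs of O6 should drift into the new carbon-oxygen double bond of the leaving fragment. C7-C8 was expected to trail, because the ester group on C7 should help only once that bond had started to break. The forecaster judged that the transition state would lie central, since the leading bond should be largely broken while the trailing one should still be substantially intact. It reasoned that this stagger should give the path two stages, with the carbon-oxygen cleavage and then the carbon-carbon cleavage. The forecaster also argued that bond breaking would have to be paid for before the new double bonds formed, and it guessed a figure for the barrier on those grounds.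

Now let us walk the path. The level is B3LYP-D3(BJ)/def2-SVP in the gas phase, the energies are given in electronic energy and a barrier is counted from the minimum at the reactant end of the path, unless something else is named. Bond orders are Wiberg bond orders in the IAO basis and charges are IAO charges.

Take C7-C8 and C4-O6 as the two bonds to watch: 1% of the way along the stretch of the path in which the bonds change, the electronic energy at B3LYP-D3(BJ)/def2-SVP in the gas phase lies 6.9 kcal/mol above the minimum at the reactant end of the path; C7-C8 measures 1.55 Å (bond order 0.89), C4-O6 measures 1.60 Å (0.83).

Do these two bonds change together or one after the other? C4-O6 is half changed at 39% of the stretch of the path in which the bonds change, and C7-C8 is half changed at 56% of that stretch. Concerning the sequence, the blind forecast that C4-O6 would change before C7-C8 along the path holds: along the path C4-O6 changes before C7-C8. The forecast that the path would run in two stages does not hold: along the path the bonds change in one stage.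

Where does the transition state lie? 50% of the stretch of the path in which the bonds change lies before the transition state. For its position by bond order, the blind forecast that the transition state would be central holds: the two breaking bonds have made 53% of their change in bond order at the transition state, on average: by that measure (under 40% early, over 60% late) it is central; where it lies on the way, in per cent of the stretch, is another measure. C4-O6 is further along than C7-C8 at the transition state.

How high is the climb? The calculation gives a barrier that comes to 36.6 kcal/mol in electronic energy above the minimum at the reactant end of the path at ωB97M-V/def2-TZVP//B3LYP-D3(BJ)/def2-SVP in the gas phase. Beside it stands a barrier that comes to 29.5 kcal/mol in electronic energy above the minimum at the reactant end of the path at B3LYP-D3(BJ)/def2-SVP in the gas phase. The blind forecast of 31.0 kcal/mol for the barrier in electronic energy above the minimum at the reactant end of the path at B3LYP-D3(BJ)/def2-SVP in the gas phase proved 1.5 kcal/mol too high, which counts as a hit.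

The bonds to read now are C7-C8 and C4-O6: 50% of the way along the stretch of the path in which the bonds change, the electronic energy at B3LYP-D3(BJ)/def2-SVP in the gas phase lies 29.5 kcal/mol above the minimum at the reactant end of the path; C7-C8 measures 1.84 Å (bond order 0.54), C4-O6 measures 2.10 Å (0.30). The point at 50% of that stretch is not the path's end: its energy stands 43.9 kcal/mol above the minimum at the product end of the path. The calculation finds a reaction energy that comes to -14.4 kcal/mol in electronic energy between the minima at the two ends of the path at B3LYP-D3(BJ)/def2-SVP in the gas phase.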